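The first thought on seeing `C/[CH:7]=[CH:2]/[CH:1]=[CH2:9].C/[N:5]=[CH:6]/c1ccoc1>>C[C@@H:7]1[CH:2]=[CH:1][CH2:9][C@@H:6](c2ccoc2)[N:5]1C` would be that the imine with its methyl group on nitrogen and its furyl group on carbon should react sluggishly. As drawn, from left to right, this step is a hetero-Diels-Alder reaction of a diene with a heterodienophile. Partner A is `[CH2:9]=[CH:1]/[CH:2]=[CH:7]/C`, which bears C1, C2, C7 and C9, and partner B is `C/[N:5]=[CH:6]/c1ccoc1`, which bears N5 and C6.

Before any estimate, what can the drawing itself settle? C6 bears the furyl group, C7 bears a methyl group, and N5 bears the other methyl group. C9-C6 and C7-N5 are the two bonds that form, and they close a ring of six atoms in the product. C1-C2 rises to a double bond, while C9-C1, C2-C7 and C6-N5 each drop to a single bond. The drawing leaves three things open: the height of the barrier, the lengths of the new bonds at the transition state, and the place of that transition state on the path.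

The forecaster reasoned that the imine was only weakly polarized and that the furan ring would not turn it into a strong acceptor. The forecaster thought the methyl group on the diene would raise the diene orbital energy only mildly. The forecaster concluded that the barrier should stand above that of a strongly activated imine. The forecaster argued that C9-C6 should be the more advanced bond since the imine carbon was the electrophilic end and since the methyl group would direct reactivity to C9. C7-N5 should trail because it would form at the methyl-bearing end of the diene and at the nitrogen lone pair. The transition state should sit midway along the path with both bonds still extended.

Now the calculation takes up the open questions in turn. Any height needs a stated convention, and here energies are given in electronic energy with zero-point energy at ωB97M-V/def2-TZVP//B3LYP-D3(BJ)/def2-SVP in the gas phase and a barrier is counted from the separated molecules, unless something else is named. What does it cost to bend the two molecules into their saddle-point shapes, and what comes back from their contact? The 21.3 kcal/mol of electronic energy to distort partner A, the 5.7 kcal/mol of electronic energy to distort partner B and the electronic interaction energy of -11.4 kcal/mol between them add up to the barrier of 15.6 kcal/mol in electronic energy above the separated molecules at B3LYP-D3(BJ)/def2-SVP in the gas phase. Between the two molecules, the electronic distortion energy of partner A at B3LYP-D3(BJ)/def2-SVP in the gas phase, 21.3 kcal/mol, is larger than that of partner B, 5.7 kcal/mol. How far down does the whole step end? The two sides differ by a reaction energy that comes to -24.3 kcal/mol in electronic energy with zero-point energy between the separate, relaxed molecules of the two sides at ωB97M-V/def2-TZVP//B3LYP-D3(BJ)/def2-SVP in the gas phase. The height in question comes out as a 23.9 kcal/mol barrier in electronic energy with zero-point energy above the separated molecules at ωB97M-V/def2-TZVP//B3LYP-D3(BJ)/def2-SVP in the gas phase. The blind forecast of 26.0 kcal/mol for the barrier in electronic energy with zero-point energy above the separated molecules at ωB97M-V/def2-TZVP//B3LYP-D3(BJ)/def2-SVP in the gas phase lies 2.1 kcal/mol over the calculated value.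

Next, what does a finished bond measure, for scale? The product has C9-C6 at 1.54 Å at the product end of the path and C7-N5 at 1.47 Å. And at the saddle point? The optimised structure has C9-C6 at 2.68 Å at the transition state. The forecast of 2.20 Å for C9-C6 is 0.48 Å shorter than the calculated value. The nitrogen side of the ring shows C7-N5 at 1.82 Å. The forecast of 2.40 Å for C7-N5 is 0.58 Å longer than the calculated value.

The last question needs one more convention: charges are IAO charges and bond orders are Wiberg bond orders in the IAO basis, at B3LYP-D3(BJ)/def2-SVP. The two new bonds stand at the saddle point as C9-C6 with a bond order of 0.20 at the transition state and C7-N5 with a bond order of 0.55. The drawn bonds of the ring show C1-C2 with a bond order of 1.35, C9-C1 with a bond order of 1.62 and C6-N5 with a bond order of 1.51. Measured against the whole path, C9-C6 has made 20% of its change in bond order, and C7-N5 has made 55% of its change in bond order. The forecast that C9-C6 would be the more advanced bond does not hold: C7-N5 leads. The two forming bonds have made 37% of their change in bond order on average. The blind forecast that the transition state would be central does not hold: this is an early transition state.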